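Start with what the drawing of `CC(C)[C@@]1(C)C[C@@H:8]2[N:1]=[CH:9][C@H:2]1[N:3]=[N:7]2` shows, before any number. C2 and C8 are the two bridgeheads of a bicyclic skeleton, and each carries one hydrogen. Three bridges of two atoms join them: N3 and N7, doubly bonded to each other; C9 and N1, also doubly bonded; and a bridge made of a methylene group and a quaternary carbon. That quaternary carbon bears a methyl and an isopropyl group and stands on C2, while the methylene group stands on C8. C2-N3 breaks and N7-C8 breaks, so the two nitrogen atoms leave as `[N:3]#[N:7]`, and the six-membered ring of `CC(C)[C@]1(C)[CH:2]=[CH:9][N:1]=[CH:8]C1` stays behind. In the same step, C2-C9 rises to a double bond, C8-N1 rises to a double bond, N1-C9 drops to a single bond and N3-N7 rises to a triple bond.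

What has to be known? How high is the barrier to this loss of nitrogen, what is the energy balance of the step, and how far does each number differ from level to level? The saddle point and the minima on both sides were optimised at B3LYP-D3(BJ)/def2-SVP, and every other level here is a single point on those geometries. The terms need fixing first: what follows is electronic energy at B3LYP-D3(BJ)/def2-SVP in the gas phase wherever nothing else is named, with each barrier counted from the reactant at its lowest located minimum.

How high, then, is the saddle point? The calculation gives a barrier of 8.6 kcal/mol in electronic energy above the reactant at its lowest located minimum at B3LYP-D3(BJ)/def2-SVP in the gas phase. For the whole step, it comes to a reaction energy of -30.6 kcal/mol in electronic energy between the separate, relaxed molecules of the two sides at B3LYP-D3(BJ)/def2-SVP in the gas phase.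

A sceptic stops here and asks for a second level. What does ωB97M-V/def2-TZVP say? Its single points give a barrier of 12.0 kcal/mol in electronic energy above the reactant at its lowest located minimum at ωB97M-V/def2-TZVP//B3LYP-D3(BJ)/def2-SVP in the gas phase. For the step as a whole, the answer is a reaction energy of -33.7 kcal/mol in electronic energy between the separate, relaxed molecules of the two sides at ωB97M-V/def2-TZVP//B3LYP-D3(BJ)/def2-SVP in the gas phase. How large is the shift in the barrier? Set against B3LYP-D3(BJ)/def2-SVP, ωB97M-V/def2-TZVP//B3LYP-D3(BJ)/def2-SVP raises the barrier, counted from the reactant at its lowest located minimum, by 3.4 kcal/mol, both in electronic energy in the gas phase.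

Two levels remain, and they differ from each other in basis set. Take ωB97X-D/6-311+G(d,p) next: here the saddle point stands at a barrier of 12.5 kcal/mol in electronic energy above the reactant at its lowest located minimum at ωB97X-D/6-311+G(d,p)//B3LYP-D3(BJ)/def2-SVP in the gas phase. The two sides of the step are separated by a reaction energy of -32.4 kcal/mol in electronic energy between the separate, relaxed molecules of the two sides at ωB97X-D/6-311+G(d,p)//B3LYP-D3(BJ)/def2-SVP in the gas phase. Set against B3LYP-D3(BJ)/def2-SVP, ωB97X-D/6-311+G(d,p)//B3LYP-D3(BJ)/def2-SVP raises the barrier, counted from the reactant at its lowest located minimum, by 3.9 kcal/mol, both in electronic energy in the gas phase.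

What of ωB97X-D/def2-TZVP? Its single points yield a barrier of 12.3 kcal/mol in electronic energy above the reactant at its lowest located minimum at ωB97X-D/def2-TZVP//B3LYP-D3(BJ)/def2-SVP in the gas phase. The step itself comes out with a reaction energy of -34.2 kcal/mol in electronic energy between the separate, relaxed molecules of the two sides at ωB97X-D/def2-TZVP//B3LYP-D3(BJ)/def2-SVP in the gas phase. Set against B3LYP-D3(BJ)/def2-SVP, ωB97X-D/def2-TZVP//B3LYP-D3(BJ)/def2-SVP raises the barrier, counted from the reactant at its lowest located minimum, by 3.7 kcal/mol, both in electronic energy in the gas phase.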